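Given the step `F[C:7]1=[C:6](Cl)[C@@H:3]2CC[C@H:1]1[C:4]2=[O:5]>>[O+:5]#[C-:4].F[C:7]1=[CH:1]CC[CH:3]=[C:6]1Cl`, how high is the barrier, how long are the two breaking bonds at the transition state, and where on the path does that transition state stand?

At first sight the forecaster pictured a one-carbon carbonyl bridge that would leave the bicyclic ketone as free carbon monoxide. The drawn structures give the frame for that thought. C4 carries O5 and is bonded to the two bridgehead carbons C1 and C3. C1 and C3 are joined in two further ways: by a saturated bridge of two methylene carbons, and by the double bond between C7 and C6. C7 is bonded to C1 and bears the fluorine, while C6 is bonded to C3 and bears the chlorine. C1-C4 and C3-C4 break, so the bridge leaves as carbon monoxide, and C4-O5 goes from the double bond of the ketone to the triple bond drawn in the product. C1-C7 rises to a double bond, C6-C3 rises to a double bond, and C7-C6 drops to a single bond. What remains is a six-membered ring with two double bonds, one fluorine and one chlorine.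

The step drawn here, read from left to right, is a cheletropic loss of carbon monoxide from a cyclic ketone to a diene.

The forecaster reasoned that the alkene between the two breaking bonds should help the new double bonds grow in conjugation. It expected a very stable diatomic product to make the step strongly downhill. The forecaster concluded that the transition state should therefore stand roughly midway along the path rather than late. It pictured both bonds stretched past bonding distance at that point. The forecaster assumed that the halogens on the alkene would somewhat lessen the driving force. The forecaster inferred the height of the barrier from that weaker driving force. The forecaster argued that fluorine and chlorine would make the two halves of the molecule inequivalent. It reasoned that the fluorine on C7 would withdraw density from C1 through the bonds. That pull should keep C1-C4 the shorter of the two bonds at the transition state. The forecaster thought that the chlorine on C6 would stabilise the developing diene through its polarizability. C3-C4 should then stretch to the longer of the two.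

The answer now turns to the calculation, beginning with the barrier. What follows is free energy (harmonic, 1 atm) at B3LYP-D3(BJ)/def2-SVP in the gas phase wherever nothing else is named, with each barrier counted from the minimum at the reactant end of the path. The path has a single stage. In the calculation the climb is a barrier in free energy (harmonic, 1 atm) above the minimum at the reactant end of the path at B3LYP/6-31G(d)//B3LYP-D3(BJ)/def2-SVP in the gas phase that comes to 28.9 kcal/mol. Another treatment of the same geometries gives a barrier in free energy (harmonic, 1 atm) above the minimum at the reactant end of the path at B3LYP-D3(BJ)/def2-TZVP//B3LYP-D3(BJ)/def2-SVP in the gas phase that comes to 26.7 kcal/mol. A third yields a barrier in free energy (harmonic, 1 atm) above the minimum at the reactant end of the path at ωB97X-D/def2-SVP//B3LYP-D3(BJ)/def2-SVP in the gas phase that comes to 37.8 kcal/mol. The computed barrier that the question asks about is a barrier in free energy (harmonic, 1 atm) above the minimum at the reactant end of the path at B3LYP-D3(BJ)/def2-SVP in the gas phase that comes to 30.0 kcal/mol. The blind forecast of 31.0 kcal/mol for the barrier in free energy (harmonic, 1 atm) above the minimum at the reactant end of the path at B3LYP-D3(BJ)/def2-SVP in the gas phase was 1.0 kcal/mol too high, which counts as a hit. The step as a whole comes with a -2.4 kcal/mol reaction energy in free energy (harmonic, 1 atm) between the minima at the two ends of the path at B3LYP-D3(BJ)/def2-SVP in the gas phase.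

The breaking bonds are the next question. The optimised reactant has C1-C4 measuring 1.55 Å at the reactant end of the path and C3-C4 measuring 1.55 Å. The optimised saddle point has C1-C4 measuring 2.14 Å at the transition state. The forecast of 2.12 Å for C1-C4 was 0.02 Å too short, which counts as a hit. The partner bond of the bridge has C3-C4 measuring 2.04 Å. The forecast of 2.28 Å for C3-C4 was 0.24 Å too long. Set beside each other, C1-C4 at the transition state, 2.14 Å, is longer than C3-C4, 2.04 Å. The forecast that C1-C4 would be the shorter bond does not hold.

The look of the transition state comes next. The charges are IAO charges and the bond orders are of Wiberg's kind, in the IAO basis. The two bridge bonds carry a C1-C4 bond order of 0.38 at the transition state and a C3-C4 bond order of 0.43. In the ring the calculation finds a C1-C7 bond order of 1.36, a C6-C3 bond order of 1.33 and a C7-C6 bond order of 1.33. The carbonyl of the bridge shows a C4-O5 bond order of 2.23. C4 carries 0.40 e on C4 at the reactant end of the path and 0.19 e on C4 at the transition state. C1-C4 has covered 59% of the way to its product bond order, and C3-C4 has covered 53% of the way to its product bond order. The two breaking bonds have made 56% of their change in bond order on average. The computed structure also has a synchronicity of 0.95 at the transition state. The blind forecast that the transition state would be central holds: the saddle point is central.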